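Study notes, one step to keep straight: `C=[CH:7][N:5]=O.C[NH:9]N>>C[N:9](N)[N:5]=O.C=[CH2:7]`.

On seeing these structures the forecaster thought this would be a four-center group exchange. Reading the drawing, N9 carries the methyl group, the amino group and H9, while N5 is the nitroso nitrogen, joined to its oxygen and to the vinyl carbon C7. To fix the names, partner A is `C[NH:9]N`, which bears H9 and N9, and partner B is `C=[CH:7][N:5]=O`, which bears N5 and C7. The product side is `C[N:9](N)[N:5]=O` and `C=[CH2:7]`. The oxygen stays on N5, and the methyl and amino groups stay on N9. H9-C7 forms and N9-N5 forms, N9-H9 breaks and C7-N5 breaks, and the reacting atoms make a ring of four atoms at the transition state.

The forecaster reasoned that the lone pair of N9 would attack N5 and that H9 would migrate to C7 in the same motion. It argued that a four-atom array would be intrinsically costly. It thought that hydrogen delivery to the carbon end of the alkene would be the most demanding part. The substituents were thought to help somewhat. The forecaster reasoned that the nitroso group would make N5 a soft electrophile. It expected the methyl and amino groups to raise the nucleophilicity of N9 and to stabilize partial positive charge developing on that nitrogen. It reasoned that the vinyl fragment leaving N5 would be carbanion-like and that the nitroso unit would partly accommodate its charge. The forecaster guessed a figure for the barrier by setting that help against the cost of the ring. The forecaster pictured N9-N5 as substantially advanced at the transition state and N9-H9 as moderately stretched, with the hydrogen shift lagging behind the attack. It concluded that bond making and bond breaking would both be roughly half done and that the transition state would be central.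

How high does the four-atom ring sit above the starting molecules? Barriers are counted from the separated molecules; unless something else is named they are given in electronic energy, in the gas phase, at ωB97M-V/def2-TZVP//B3LYP-D3(BJ)/def2-SVP. With the saddle point and the minima on both sides kept as optimised at B3LYP-D3(BJ)/def2-SVP, the barrier in electronic energy above the separated molecules in the gas phase comes to 45.5 kcal/mol at B3LYP-D3(BJ)/def2-SVP, 62.6 kcal/mol at M06-2X/def2-TZVP and 61.4 kcal/mol at ωB97M-V/def2-TZVP. The blind forecast of 40.0 kcal/mol for the barrier in electronic energy above the separated molecules at ωB97M-V/def2-TZVP//B3LYP-D3(BJ)/def2-SVP in the gas phase was 21.4 kcal/mol too low.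

For the step as a whole, the calculation holds a reaction energy in electronic energy between the separate, relaxed molecules of the two sides at ωB97M-V/def2-TZVP//B3LYP-D3(BJ)/def2-SVP in the gas phase that comes to -11.8 kcal/mol. What do the two molecules pay to reach the saddle geometry? The electronic distortion energy of partner B at B3LYP-D3(BJ)/def2-SVP in the gas phase, 42.1 kcal/mol, is larger than that of partner A, 34.3 kcal/mol. Set beside these costs stands an electronic interaction energy of -31.0 kcal/mol between the two distorted partners at the transition state at B3LYP-D3(BJ)/def2-SVP in the gas phase. For the frontier orbitals, the gap from the HOMO of partner B to the LUMO of partner A at B3LYP-D3(BJ)/def2-SVP, 7.5 eV, is larger than the gap from the HOMO of partner A to the LUMO of partner B at B3LYP-D3(BJ)/def2-SVP, 3.1 eV.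

Which bonds carry the motion at the saddle point? The structure has a single imaginary frequency of 1588i cm-1, and the path runs in one stage. Of the stretching of the four forming and breaking bonds in the imaginary mode, H9-C7 makes up 54%, and of the stretching of the four forming and breaking bonds in the imaginary mode, N9-H9 makes up 46%. For the bonds among C7, N5 and N9, of the stretching of the four forming and breaking bonds in the imaginary mode, N9-N5 makes up 0%, and of the stretching of the four forming and breaking bonds in the imaginary mode, C7-N5 makes up 0%. Along the path N9-H9 and H9-C7 change together.

Take the nitrogen-nitrogen contact now. The optimised structure has N9-N5 measuring 1.33 Å at the product end of the path and N9-N5 measuring 1.95 Å at the transition state. The forecast of 1.85 Å for N9-N5 was 0.10 Å too short, which counts as a hit.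

Then N9-H9, the bond that gives up H9. The computed geometry holds N9-H9 measuring 1.02 Å at the reactant end of the path and N9-H9 measuring 1.26 Å at the transition state. The forecast of 1.20 Å for N9-H9 was 0.06 Å too short, which counts as a hit. The ring is completed by H9-C7 measuring 1.40 Å and C7-N5 measuring 2.11 Å.

Last comes the question of how far each bond has travelled. Bond orders are Wiberg bond orders in the IAO basis, at B3LYP-D3(BJ)/def2-SVP. The bond order of H9-C7 at the transition state, 0.39, is smaller than that of N9-N5, 0.54, and the bond order of C7-N5 at the transition state, 0.38, is smaller than that of N9-H9, 0.46. Counted as progress, H9-C7 stands at 41% of its change in bond order at the transition state, and N9-N5 stands at 41% of its change in bond order. On the breaking side, N9-H9 stands at 50% of its change in bond order, and C7-N5 stands at 65% of its change in bond order. At the transition state, N9-N5 and H9-C7 are about equally far along, and C7-N5 is further along than N9-H9 at the transition state. By this measure of progress, the forecaster's guess that the hydrogen shift would lag behind the attack does not hold. The four forming and breaking bonds have made 49% of their change in bond order on average at the transition state. As for the overall look of the structure, the blind forecast that the transition state would be central holds: the saddle point is central.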